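What does "the barrier" mean for the loss of dinitrogen from `C[C@:4]12[N:5]=[N:3][C@H:8](C[C@H]1C1CCC1)[N:6]=[N:1]2`, and how high is it?

C4 bears a methyl group and is joined to the ring carbon that carries the cyclobutyl group. C8 bears a hydrogen and is joined to a methylene carbon. The two bridgehead carbons are linked by the azo units N3-N5 and N1-N6 and by the two-carbon chain. In this step C4-N1 and N6-C8 break, and N1 and N6 leave as dinitrogen. C4-N5 and C8-N3 rise to double bonds, and N3-N5 drops to a single bond.

The forecaster reasoned that the triple bond of dinitrogen would outweigh the two carbon-nitrogen single bonds given up. It expected the new conjugated unit to add to that driving force, so that both fragments should be more stable than the reactant. The forecaster thought the two breaking bonds would be weak from the start. It pictured the azo nitrogens beginning to form the new double bonds as those bonds stretched. The forecaster concluded that the saddle point would be easy to reach.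

Barriers are counted from the reactant at its lowest located minimum; unless something else is named they are given in electronic energy, in the gas phase, at ωB97M-V/def2-TZVP//B3LYP-D3(BJ)/def2-SVP. The calculation finds a 13.1 kcal/mol barrier in electronic energy above the reactant at its lowest located minimum at ωB97M-V/def2-TZVP//B3LYP-D3(BJ)/def2-SVP in the gas phase. The blind forecast of 14.0 kcal/mol for the barrier in electronic energy above the reactant at its lowest located minimum at ωB97M-V/def2-TZVP//B3LYP-D3(BJ)/def2-SVP in the gas phase was 0.9 kcal/mol too high, which counts as a hit.

Zero-point energy comes next, and with it the step has an 11.3 kcal/mol barrier in electronic energy with zero-point energy above the reactant at its lowest located minimum at ωB97M-V/def2-TZVP//B3LYP-D3(BJ)/def2-SVP in the gas phase. For this step the computed value of the enthalpy of activation is an 11.5 kcal/mol barrier in enthalpy above the reactant at its lowest located minimum at ωB97M-V/def2-TZVP//B3LYP-D3(BJ)/def2-SVP in the gas phase. The enthalpy of activation is the enthalpy difference between the saddle point and the reactant. Turning to free energy, the saddle point stands at an 11.0 kcal/mol barrier in free energy (harmonic, 1 atm) above the reactant at its lowest located minimum at ωB97M-V/def2-TZVP//B3LYP-D3(BJ)/def2-SVP in the gas phase. Going from electronic energy to free energy (harmonic, 1 atm) at B3LYP-D3(BJ)/def2-SVP in the gas phase lowers the barrier, counted from the reactant at its lowest located minimum, by 2.1 kcal/mol. The treatment of low modes is the next choice, and it gives an 11.0 kcal/mol barrier in free energy (low modes after Grimme, 1 atm) above the reactant at its lowest located minimum at ωB97M-V/def2-TZVP//B3LYP-D3(BJ)/def2-SVP in the gas phase. The standard state is the last choice, with the harmonic treatment giving an 11.0 kcal/mol barrier in free energy (harmonic, 1 M) above the reactant at its lowest located minimum at ωB97M-V/def2-TZVP//B3LYP-D3(BJ)/def2-SVP in the gas phase. The treatment of low modes at that standard state gives an 11.0 kcal/mol barrier in free energy (low modes after Grimme, 1 M) above the reactant at its lowest located minimum at ωB97M-V/def2-TZVP//B3LYP-D3(BJ)/def2-SVP in the gas phase.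

The count also has a starting point of its own, and from there the step has a 13.1 kcal/mol barrier in electronic energy above the minimum at the reactant end of the path at ωB97M-V/def2-TZVP//B3LYP-D3(BJ)/def2-SVP in the gas phase.

What remains is the overall energy of the step, which comes out as a reaction energy of -35.8 kcal/mol in electronic energy between the separate, relaxed molecules of the two sides at ωB97M-V/def2-TZVP//B3LYP-D3(BJ)/def2-SVP in the gas phase. The blind forecast of -58.0 kcal/mol for the reaction energy in electronic energy between the separate, relaxed molecules of the two sides at ωB97M-V/def2-TZVP//B3LYP-D3(BJ)/def2-SVP in the gas phase was 22.2 kcal/mol too low.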